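`Br[C:8]1=[C:1](c2ccccc2)[C@H:9]2CC[C@@H:5]1[C:7]2=[O:4]`

A bromine atom sits on C8 and a phenyl group sits on C1 in the ketone of `Br[C:8]1=[C:1](c2ccccc2)[C@H:9]2CC[C@@H:5]1[C:7]2=[O:4]>>[O+:4]#[C-:7].Br[C:8]1=[CH:5]CC[CH:9]=[C:1]1c1ccccc1`, and these two carbons share the one carbon-carbon double bond of its six-membered carbon ring. The atoms that lose their bonds lie next to these substituted carbons: C5 is bonded to C8, and C9 is bonded to C1. Each of C5 and C9 bears one hydrogen, and both are drawn as defined stereocentres. Three links run between C5 and C9 in the reactant: the carbonyl carbon C7, a chain of two methylene groups, and the pair C8 and C1. C7 has three bonded neighbours, C5, C9 and O4, and it bears no hydrogen. The methylene carbons carry no substituents. In the reaction, C5-C7 breaks and C9-C7 breaks, and C7 departs with O4 as carbon monoxide, drawn with a triple bond, a positive charge on O4 and a negative charge on C7. In the ring that stays, C5-C8 rises to a double bond, C1-C9 rises to a double bond, and C8-C1 drops to a single bond. C5 and C9 now each hold one hydrogen and one double bond in a diene. The numbers of 33 reactions of our own computing, each, as drawn, a cheletropic loss of carbon monoxide from a cyclic ketone to a diene, stand together on a card (a summary in numbers, counted over reactions of one class) of this reaction's class; all of them start from a 7-norbornenone with groups on both carbons of the double bond; each holds 15 to 19 non-hydrogen atoms in all. Energies are electronic energies at ωB97M-V/def2-TZVP//B3LYP-D3(BJ)/def2-SVP in the gas phase; a barrier counts from the minimum at the reactant end of the path. The card's median barrier is 38.1 kcal/mol, and eight of ten of its barriers lie between 35.6 kcal/mol and 39.3 kcal/mol. On its own members, one left out at a time, the card's estimate errs by 1.2 kcal/mol on the mean and stays within two kcal/mol for 82% of them. Made without this reaction, the estimate is 38.1 kcal/mol. Calculated, this reaction's barrier is 38.4 kcal/mol. This reaction's barrier falls inside the span of eight of ten of the card's barriers. The estimate came out 0.3 kcal/mol too low, a miss smaller than the card's mean error of 1.2 kcal/mol. For the two breaking bonds the card keeps two counts: one of the shorter and one of the longer in each reaction; at the saddle point, the shorter breaking bond (C9-C7 here): between 1.96 Å and 2.10 Å in eight of ten of the card's reactions, 2.05 Å by the card's estimate, 2.06 Å in the calculation; the longer breaking bond (C5-C7 here): between 2.11 Å and 2.27 Å in eight of ten of the card's reactions, 2.16 Å by the card's estimate, 2.14 Å in the calculation.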